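In `CCC[C:6]([N:9](C)[CH2:3][CH:8]=[CH2:2])=[CH2:7]` the nitrogen N9 carries three carbon groups: a methyl group, the allyl chain that runs from C3 through C8 to the terminal methylene C2, and the vinylic carbon C6. C6 bears a propyl chain and is doubly bonded to the terminal methylene C7. The product `CCC/[C:6](=[N:9]/C)[CH2:7][CH2:2][CH:8]=[CH2:3]` keeps the methyl group on N9 and the propyl chain on C6, and the allyl unit is now attached through C2 to C7. Reading one structure against the other gives the changes. C7-C2 forms. N9-C3 breaks. C6-N9 rises to a double bond and C3-C8 rises to a double bond. C7-C6 drops to a single bond and C8-C2 drops to a single bond. The atoms C7, C6, N9, C3, C8 and C2 make up a ring of six atoms at the transition state, and its shape is a boat.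

From the structures alone, a forecaster expected the lone pair on N9 to push toward C7 and to weaken the bond to C3. The forecaster reasoned that the breaking bond is weaker than a carbon-carbon bond in the same place, so that the barrier should lie below that of an all-carbon analogue. It reasoned that the boat arrangement would add a penalty through eclipsing within the ring. The forecaster argued that the breaking of the bond at nitrogen should run ahead of carbon-carbon bond formation, because the methyl and propyl groups were thought to support the developing iminium character. Since the forecaster judged the product to be the more stable side, the transition state was expected to come early. Both bond changes were pictured within one cyclic reorganisation, so the forecaster expected one continuous stage with no intermediate.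

Two conventions are needed to follow the path: energies are given in electronic energy at B3LYP-D3(BJ)/def2-SVP in the gas phase, unless something else is named, and a barrier is counted from the minimum at the reactant end of the path. Also, by bond order is meant the Wiberg bond order in the IAO basis. At the reactant end of the bond-changing stretch the things to look at are the gap between the two methylene carbons and the bond at nitrogen: 3% into the stretch of the path in which the bonds change, the electronic energy at B3LYP-D3(BJ)/def2-SVP in the gas phase stands at 20.8 kcal/mol above the minimum at the reactant end of the path; C7-C2 is 2.75 Å long (bond order 0.03), N9-C3 is 1.56 Å long (0.91). The next question is where the top of the path lies, and the calculation answers that the transition state comes at 48% of the stretch of the path in which the bonds change. On the placement of the saddle point, the blind forecast that the transition state would be early does not hold: judged by how far the bond changes have come, the transition state is central. The height there is a barrier in electronic energy above the minimum at the reactant end of the path at B3LYP-D3(BJ)/def2-SVP in the gas phase that comes to 41.8 kcal/mol, and a single-point refinement on the same geometry yields a barrier in electronic energy above the minimum at the reactant end of the path at ωB97M-V/def2-TZVP//B3LYP-D3(BJ)/def2-SVP in the gas phase that comes to 47.0 kcal/mol. The blind forecast of 30.0 kcal/mol for the barrier in electronic energy above the minimum at the reactant end of the path at B3LYP-D3(BJ)/def2-SVP in the gas phase came out 11.8 kcal/mol too low. Which of the two bonds is further on at the top? N9-C3 is further along than C7-C2 at the transition state. Now the sequence over the whole stretch: the blind forecast that N9-C3 would change before C7-C2 along the path holds: along the path N9-C3 changes before C7-C2. As to the number of stages, the forecast that the path would run in one stage holds: the path has a single stage. What remains is the product end, where the same two atom pairs are inspected again: 97% into the stretch of the path in which the bonds change, the electronic energy at B3LYP-D3(BJ)/def2-SVP in the gas phase stands at 14.2 kcal/mol above the minimum at the reactant end of the path; C7-C2 is 1.71 Å long (bond order 0.90), N9-C3 is 2.59 Å long (0.03).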